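The dimethoxymethyl member is `COC(OC)[C:7]1([O:6][C:9](SC)=[S:8])CC[CH2:5]1>>COC(OC)[C:7]1=[CH:5]CC1.CS[C:9](=[O:6])[SH:8]`, and the 1,3-dioxolan-2-yl member is `CS[C:9](=[S:8])[O:6][C:7]1(C2OCCO2)CC[CH2:5]1>>CS[C:9]([SH:8])=[O:6].C1COC([C:7]2=[CH:5]CC2)O1`. The pair shown is made of two reactions of a single class: from left to right as drawn, a Chugaev elimination each time.

The single change between the two structures is the group on C7: the dimethoxymethyl member has a carbon bearing two separate methoxy groups, and the 1,3-dioxolan-2-yl member has that carbon in a five-membered ring, its two oxygens linked by a two-carbon bridge. The left-hand side of each reaction is one molecule, a four-membered carbon ring in which C5 and C7 are neighbours. C5 bears H5, and C7 bears the changed group and O6. O6 is bonded to C9, which carries S8 as a double-bonded sulfur and also a methylthio group. The right-hand side of each reaction is two molecules: a four-membered ring with the changed group on C7, and a molecule in which C9 carries O6 as a double-bonded oxygen, S8 bearing the former H5, and the methylthio group. In both reactions H5-S8 forms, while H5-C5 and C7-O6 break. C5-C7 rises to a double bond, O6-C9 rises to a double bond, and C9-S8 drops to a single bond. The changed group stands directly on C7 on both sides, an atom whose bonds change, and the two-carbon bridge lies three bonds from C7.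

The four reaction energies are electronic energies, computed at B3LYP-D3(BJ)/def2-SVP; reactants and products keep their gas-phase structures, and the solvent model is applied to these in a single-point calculation; either member's reaction energy is a difference between the separate, relaxed molecules of the two sides: right-hand side less left-hand side; two reaction energies within 1.0 kcal/mol of each other are too close to call; otherwise the more negative one is named as the lower. For the reaction energy in the gas phase the calculation returns 20.7 kcal/mol for the dimethoxymethyl member and 19.1 kcal/mol for the 1,3-dioxolan-2-yl member; the 1,3-dioxolan-2-yl member's reaction energy is the lower of the two, by 1.6 kcal/mol. The reaction energies in a conductor-like polarizable continuum model of toluene are 19.8 kcal/mol (the dimethoxymethyl member) and 18.4 kcal/mol (the 1,3-dioxolan-2-yl member): the 1,3-dioxolan-2-yl member is lower in reaction energy by 1.4 kcal/mol. Run the 1,3-dioxolan-2-yl member's reaction forwards and the dimethoxymethyl member's backwards, on paper: the energy of that exchange is the 1,3-dioxolan-2-yl member's reaction energy less the dimethoxymethyl member's. The shifts from the gas phase to the conductor-like model of toluene are -0.9 kcal/mol (the dimethoxymethyl member) and -0.7 kcal/mol (the 1,3-dioxolan-2-yl member); that takes the difference from -1.6 kcal/mol to -1.4 kcal/mol: a change of 0.2 kcal/mol. From 92 reactions of this class 75 pairs were formed and counted: a reaction energy shifts by 0.6 kcal/mol in the median, a difference by 0.2 kcal/mol (sizes only); eight in ten differences change by 0.5 kcal/mol at most; a lower member can be named in the gas phase in 61 pairs: in the conductor-like model of toluene the same member is lower in 60, the other in none, and the call is too close in 1; that count includes this pair. In the case of one more pair from this class, take the difference as it stands in the gas phase and use that value in the conductor-like model of toluene: eight pairs out of ten stay within 0.5 kcal/mol; in 60 of the 61 ranked pairs the lower member stays the same; single reaction energies are shifted at least twice as much, 0.6 kcal/mol against 0.2 kcal/mol in the median; the accuracy of the continuum model is not what these counts test. This pair: a change of 0.2 kcal/mol in the difference, within the 0.5 kcal/mol that covers eight pairs in ten; in the gas phase as in the conductor-like model of toluene, the lower reaction energy belongs to the 1,3-dioxolan-2-yl member.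

How often such an estimate holds was counted on some computed cases of the class; for further cases it may hold less often.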